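`c1ccc(-[c:7]2[n:3][n:4][cH:2][n:1][n:5]2)nc1.CO[C:6]#[CH:8]`

The azine is a tetrazine ring that carries a hydrogen on C2 and, on C7, a pyridine ring joined through the carbon next to the pyridine nitrogen; the alkyne carries a methoxy group on C6 and a hydrogen on C8: `c1ccc(-[c:7]2[n:3][n:4][cH:2][n:1][n:5]2)nc1.CO[C:6]#[CH:8]>>CO[C:6]1=[CH:8][C@H:2]2[N:4]=[N:3][C@:7]1(c1ccccn1)[N:5]=[N:1]2`. The step drawn here, read from left to right, is a Diels-Alder reaction of an azine with an alkyne. The six atoms of the azine ring run C7, N3, N4, C2, N1, N5, so C7 and C2 stand opposite each other, and each has two nitrogen neighbours: N3 and N5 at C7, N4 and N1 at C2. In the alkyne, the oxygen of the methoxy group stands directly on C6, and C8 is the terminal carbon. The drawing pairs the ends in one way: C7-C6 forms between the carbon with the pyridine ring and the carbon with the methoxy group, and C2-C8 forms between the two carbons with hydrogen. In the azine ring, C7-N3, C7-N5, N1-C2 and N4-C2 each drops to a single bond, while N3-N4 and N5-N1 each rises to a double bond. The triple bond C6-C8 drops to a double bond. New in the product is a bicyclic skeleton: C2 and C7 are bridgeheads linked by three bridges of two atoms each, one of carbon and two of nitrogen. C7 now bears the pyridine ring, C6 the methoxy group, and C2 and C8 one hydrogen each. Both barriers count from the separated molecules, at B3LYP-D3(BJ)/def2-SVP in the gas phase, with geometries and harmonic frequencies of that level; in this class two molecules meet at the saddle point. Zero-point energy is what a molecule's vibrations keep at absolute zero; a barrier takes in its change from starting point to saddle point. A correction of +1.0 kcal/mol leads from this step's barrier of 7.6 kcal/mol in electronic energy to 8.6 kcal/mol with zero-point energy. The corrections of 182 counted steps of the class have a median of +1.1 kcal/mol; four fifths lie from +0.8 kcal/mol to +1.5 kcal/mol; the step told here lies inside that range. For a further step of the class: its electronic barrier plus 1.1 kcal/mol, margin 0.4 kcal/mol: enough in at least four of five counted steps. Here: 8.7 kcal/mol by the sum, 8.6 kcal/mol by the calculation: 0.1 kcal/mol apart, inside the margin.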